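`C[CH:9]=[N+:5]=[N-:1].C[C:6]1=[C:8](C)C(=O)OC1=O`

Five atoms carry all the bond changes, and at the saddle point they form a ring of five: C9, N5, N1, C8 and C6. Three of them come from `C[CH:9]=[N+:5]=[N-:1]`, where C9 bears a methyl group and a hydrogen and N1 is the terminal nitrogen with the formal negative charge. The other two, C6 and C8, are the ends of the ring double bond in `C[C:6]1=[C:8](C)C(=O)OC1=O`; each bears a methyl group and sits next to a carbonyl carbon.

Reading across to `C[C@H:9]1[N:5]=[N:1][C@:8]2(C)C(=O)OC(=O)[C@:6]12C`: C9-C6 forms and N1-C8 forms, two new bonds. C6-C8 drops to a single bond, and C9-N5 drops to a single bond. The product keeps a nitrogen-nitrogen double bond in its new ring, which shares C6 and C8 with the anhydride ring.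

Note to self on how the energies were obtained. The saddle point and the minima on both sides were optimised at B3LYP-D3(BJ)/def2-SVP; the other levels are single points on those geometries. How high is the barrier at each level? How far does the number differ once the level is changed?

Convention before any energy: barriers are counted from the separated molecules; unless something else is named they are given in electronic energy, in the gas phase, at B3LYP-D3(BJ)/def2-SVP.

Barriers, taken with the geometry's own level at the head of the list, then the other basis set, then the other level: the barrier in electronic energy above the separated molecules in the gas phase, always with the saddle point and the minima on both sides as optimised at B3LYP-D3(BJ)/def2-SVP, comes to 6.8 kcal/mol at B3LYP-D3(BJ)/def2-SVP, 5.8 kcal/mol at B3LYP-D3(BJ)/6-31G(d) and 12.1 kcal/mol at M06-2X/def2-TZVP.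

Reaction energies get a paragraph to themselves. The optimisation level yields a reaction energy in electronic energy between the separate, relaxed molecules of the two sides at B3LYP-D3(BJ)/def2-SVP in the gas phase that comes to -25.6 kcal/mol. The second entry is a reaction energy in electronic energy between the separate, relaxed molecules of the two sides at B3LYP-D3(BJ)/6-31G(d)//B3LYP-D3(BJ)/def2-SVP in the gas phase that comes to -28.2 kcal/mol. The third entry is a reaction energy in electronic energy between the separate, relaxed molecules of the two sides at M06-2X/def2-TZVP//B3LYP-D3(BJ)/def2-SVP in the gas phase that comes to -28.1 kcal/mol.

Now the shifts of the barrier against the geometry's own level, same order. For the change of basis set, going from B3LYP-D3(BJ)/def2-SVP to B3LYP-D3(BJ)/6-31G(d)//B3LYP-D3(BJ)/def2-SVP, in electronic energy in the gas phase, moves the barrier, counted from the separated molecules, by 1.0 kcal/mol, which counts as about the same. For the remaining level, going from B3LYP-D3(BJ)/def2-SVP to M06-2X/def2-TZVP//B3LYP-D3(BJ)/def2-SVP, in electronic energy in the gas phase, raises the barrier, counted from the separated molecules, by 5.3 kcal/mol.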